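The forecaster had the drawing, the list of bonds that change, the method and the medium, and it saw no energy, length or bond order from the calculation. The drawn reaction is `CC[C:5]#[N+:4][O-:6].CO[C:1]#[CH:3]>>CC[c:5]1[n:4][o:6][c:1](OC)[cH:3]1`. The step drawn here, read from left to right, is a 1,3-dipolar cycloaddition of a nitrile oxide to an alkyne. Partner A is `CC[C:5]#[N+:4][O-:6]`, which bears N4, C5 and O6, and partner B is `[CH:3]#[C:1]OC`, which bears C1 and C3.

In partner A, C5 carries the ethyl group and is triply bonded to N4, which bears a formal positive charge. O6 is bonded to N4 and bears a formal negative charge. In partner B, C1 carries the methoxy group and C3 is the terminal carbon with its hydrogen. Two bonds form, C5-C3 and O6-C1. The product is a five-membered ring made of C5, N4, O6, C1 and C3, with the ethyl group on C5 and the methoxy group on C1.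

The forecaster reasoned that C1 and C3 would have to bend from their linear arrangement, which should make partner B somewhat slow to react. It expected the ethyl group on C5 to add a small cost near the forming carbon-carbon bond. It expected the methoxy group to narrow the orbital gap with the low-lying unfilled orbital of partner A and so to ease the barrier somewhat. From these points the forecaster inferred a figure for the barrier. The forecaster reasoned that the methoxy group would be a strong donor that would put the largest coefficient of the filled orbital of partner B on C3. The forecaster expected C5-C3 to be the shorter of the two contacts at the transition state because C5 and C3 should both carry large orbital coefficients. The forecaster reasoned that the step should give off a great deal of energy as the new ring forms. The forecaster concluded that the transition state should come early for that reason. It pictured both forming bonds as still long at that point.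

Now to the calculation. For all the energies, the level is ωB97M-V/def2-TZVP//B3LYP-D3(BJ)/def2-SVP in the gas phase, the energies are given in electronic energy and a barrier is counted from the separated molecules, unless something else is named. Between the starting molecules and the product the calculation finds a -94.4 kcal/mol reaction energy between the separate, relaxed molecules of the two sides, in electronic energy at ωB97M-V/def2-TZVP//B3LYP-D3(BJ)/def2-SVP in the gas phase. One figure for the climb is a barrier of 8.3 kcal/mol above the separated molecules, in electronic energy at B3LYP-D3(BJ)/def2-SVP in the gas phase. The figure to hold on to is a barrier of 13.6 kcal/mol above the separated molecules, in electronic energy at ωB97M-V/def2-TZVP//B3LYP-D3(BJ)/def2-SVP in the gas phase. The blind forecast of 11.0 kcal/mol for the barrier in electronic energy above the separated molecules at ωB97M-V/def2-TZVP//B3LYP-D3(BJ)/def2-SVP in the gas phase came out 2.6 kcal/mol too low.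

What goes into that climb? As for the cost of reshaping the two molecules, the electronic distortion energy of partner A at B3LYP-D3(BJ)/def2-SVP in the gas phase, 15.1 kcal/mol, is larger than that of partner B, 5.7 kcal/mol. Against that cost stands an electronic interaction energy of -12.6 kcal/mol between the two distorted partners at the transition state at B3LYP-D3(BJ)/def2-SVP in the gas phase. On the orbitals of the separate molecules, the gap from the HOMO of partner A to the LUMO of partner B at B3LYP-D3(BJ)/def2-SVP, 8.1 eV, is larger than the gap from the HOMO of partner B to the LUMO of partner A at B3LYP-D3(BJ)/def2-SVP, 7.2 eV.

Next, the geometry at the top of the climb. The optimised structure has C5-C3 measuring 2.16 Å at the transition state. The forecast of 2.20 Å for C5-C3 came out 0.04 Å too long, which counts as a hit. The path closes with C5-C3 measuring 1.43 Å at the product end of the path. The oxygen side of the ring shows O6-C1 measuring 2.68 Å at the transition state. The forecast of 2.50 Å for O6-C1 came out 0.18 Å too short. That contact finishes with O6-C1 measuring 1.34 Å at the product end of the path.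

How far have the bonds come at that point? For this question, charges are IAO charges and bond orders are Wiberg bond orders in the IAO basis, at B3LYP-D3(BJ)/def2-SVP. The two new bonds stand at a C5-C3 bond order of 0.28 at the transition state and an O6-C1 bond order of 0.13. Among the bonds already present, the structure has an N4-O6 bond order of 1.37, a C5-N4 bond order of 2.14 and a C3-C1 bond order of 2.48. The path has a single stage. Along the path C5-C3 changes before O6-C1. The balance between the two new bonds comes out as a synchronicity of 0.68 at the transition state. C5-C3 has covered 22% of the way to its product bond order at the transition state, and O6-C1 has covered 11% of the way to its product bond order. The two forming bonds have made 17% of their change in bond order on average. The blind forecast that the transition state would be early holds: the transition state is early.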